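`[Pd+:4]([c:1]1[nH]c(-c2ccc(S(=O)(=O)C)cc2)c(c1)-c1ccc(F)cc1)(<-[P:3](C(C)(C)C)(C(C)(C)C)C(C)(C)C)<-[OH:6][B-:5]1(OCCO1)[c:2]1ccc(cc1)F`

A: Both sides of the step keep C1 of the pyrrole ring, P3 and O6 on Pd4, and both keep the glycol ring on B5. The pyrrole ring also carries its fluorophenyl group and its methylsulfonylphenyl group throughout.

B: Here is the step: `[Pd+:4]([c:1]1[nH]c(-c2ccc(S(=O)(=O)C)cc2)c(c1)-c1ccc(F)cc1)(<-[P:3](C(C)(C)C)(C(C)(C)C)C(C)(C)C)<-[OH:6][B-:5]1(OCCO1)[c:2]1ccc(cc1)F>>[Pd:4](<-[OH:6][B:5]1OCCO1)(<-[P:3](C(C)(C)C)(C(C)(C)C)C(C)(C)C)([c:1]1[nH]c(c(c1)-c1ccc(F)cc1)-c1ccc(cc1)S(=O)(=O)C)[c:2]1ccc(cc1)F`.

A: On palladium sit C1, P3 and the hydroxyl oxygen O6. P3 belongs to tri-tert-butylphosphine. Boron holds O6, both glycol oxygens and C2 of a fluorophenyl ring. The start carries a plus charge on Pd4 and a minus charge on B5, and the end carries neither. At the start C2 is bound to B5 and already reaches the fourth site on Pd4.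

B: The step is an aryl transfer from boron to palladium (a transmetalation). The bond Pd4-C2 is completed, and C2-B5 is lost. After the step, B5 holds O6 and its glycol oxygens alone, and O6 still sits on Pd4 through a dative arrow. The neural network potential OrbMol v2 yielded both geometries and energies.

A: Before those results, take the forecast, made from the drawing alone.

B: The forecaster read the start as a cationic palladium centre with the aryl carbon already leaning in, and judged the ring through Pd4, O6, B5 and C2 to be preorganised, with little to do beyond sliding the aryl group from boron to metal. An electron-rich aryl group on anionic boron met an electron-poor metal with an open site, which pointed to a modest barrier, though ring strain and the tert-butyl groups kept it from being trivial. The forecaster pictured B5 turning from tetrahedral to trigonal with the glycol oxygens donating into it, and the bond from O6 to palladium weakening into a dative contact from a neutral ester. Losing the internal charge separation and gaining a strong bond from metal to aryl argued for a clearly downhill step, offset in part by an aryl group facing the phosphine and by the lost bond from boron to carbon. The saddle was pictured as early to central, with C2 already near Pd4 and its bond to B5 moderately stretched.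

A: Now the calculation and its footing. The potential stands in for ωB97M-V with def2-TZVPD. Start with the energies. The scale is gas-phase electronic energy, from the starting minimum. The step takes a climb of 9.7 kcal/mol to the saddle point. The path was followed from one initial conformer. The guess for the barrier, 11.0 kcal/mol, turned out 1.3 kcal/mol too high.

B: The profile also holds 12.1 kcal/mol for the reverse step. The second minimum sits 2.4 kcal/mol below the first. For end minus start the forecast was -12.0 kcal/mol, 9.6 kcal/mol too low. This is one step of the cycle, from a complex taken as already formed.

A: Geometry comes next. Pd4-C2 is 2.36 Å in the form it leaves, 2.14 Å at the transition state and 2.02 Å in the form it reaches. On the forming bond at the transition state the forecaster named 2.17 Å, which is 0.03 Å too long. C2-B5 is 1.64 Å in the form it leaves and 1.98 Å at the saddle point. On the breaking bond at the saddle point the forecaster named 1.90 Å, which is 0.08 Å too short.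

B: Boron and its oxygen follow. At the transition state B5-O6 comes to 1.46 Å; it is 1.55 Å in the form it leaves and 1.38 Å in the form it reaches.

A: Around palladium, the arrangement reads this way. At the saddle point C2 stands opposite P3, and O6 opposite C1. The angle P3-Pd4-C2 is 178° at the saddle and 176° in the form it reaches. The angle C1-Pd4-C2 is 95° in the form it leaves, 86° in the transition state and 82° in the form it reaches. Pd4-P3 passes from 2.33 Å through 2.38 Å at the transition state to 2.47 Å.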